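Look first at the atoms that react, and at what sits on them. You have two molecules on the board. The first is `Br[C:9]#[N+:4][O-:6]`: C9 carries a bromine, a triple bond joins C9 to N4, N4 bears the positive charge, and O6, attached to N4, bears the negative charge. The second is `c1ccc([C:5]2=[CH:2]CCC2)nc1`: here a double bond joins C5 and C2. C5 carries a pyridine ring, attached through the ring carbon next to the ring nitrogen, and C5 has no hydrogen. C2 carries one hydrogen. Both C5 and C2 also belong to a carbocycle. That carbocycle has five members, all of them carbon.

The whole step, as drawn, is `Br[C:9]#[N+:4][O-:6].c1ccc([C:5]2=[CH:2]CCC2)nc1>>Br[C:9]1=[N:4][O:6][C@H:2]2CCC[C@@:5]12c1ccccn1`. As drawn, from left to right, this step is a 1,3-dipolar cycloaddition of a nitrile oxide to an alkene.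

Now read the bonds off the drawing. Two bonds form, C9-C5 and O6-C2. C5-C2 drops to a single bond. C9-N4 is drawn triple on the left and double on the right. The bromine stays on C9, and the pyridine ring stays on C5. The new ring is made of C9, N4, O6, C2 and C5, and it shares C5-C2 with the carbocycle. You will also see C2 and C5 drawn as stereocentres in `BrC1=NO[C@H]2CCC[C@@]12c1ccccn1`.

You need two conventions for the walk along the path. Unless the sentence names something else, read every energy as electronic energy at B3LYP-D3(BJ)/def2-SVP in the gas phase and every barrier as measured from the complex of the two partners. By bond order is meant the Wiberg bond order in the IAO basis.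

Keep your eye on C9 and C5, and on O6 and C2: in the calculation, at 1% of the stretch of the path in which the bonds change, the electronic energy at B3LYP-D3(BJ)/def2-SVP in the gas phase is 7.2 kcal/mol above the complex of the two partners, with C9-C5 at 2.61 Å (bond order 0.05), O6-C2 at 2.59 Å (0.05).

Where does the transition state lie? The transition state is reached at 28% of the stretch of the path in which the bonds change.

And how high is it? The calculation gives a barrier that comes to 11.5 kcal/mol above the complex of the two partners, in electronic energy at B3LYP-D3(BJ)/def2-SVP in the gas phase. Beside it stands a barrier that comes to 14.3 kcal/mol above the complex of the two partners, in electronic energy at ωB97M-V/def2-TZVP//B3LYP-D3(BJ)/def2-SVP in the gas phase.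

How far have the forming bonds come at that saddle point? At the transition state the two forming bonds stand, on average, at 23% of their change in bond order; under 40% counts as early and over 60% as late, so it is early; the per cent of the stretch measures something else, the place on the way. The path has a single stage.

Now look again at C9-C5 and O6-C2: at 52% of the stretch of the path in which the bonds change, the electronic energy at B3LYP-D3(BJ)/def2-SVP in the gas phase is 5.1 kcal/mol above the complex of the two partners, with C9-C5 at 2.02 Å (bond order 0.54), O6-C2 at 2.12 Å (0.45). At 52% of that stretch the path is not yet at its end: the energy there lies 48.2 kcal/mol above the minimum at the product end of the path. The calculation finds a -43.1 kcal/mol reaction energy between the minima at the two ends of the path, in electronic energy at B3LYP-D3(BJ)/def2-SVP in the gas phase. With the geometries unchanged, a better level, ωB97M-V/def2-TZVP, gives this step a reaction energy of -53.2 kcal/mol.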